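What has to change in the bonds for the step `COC(=O)[C@H:1]1[CH:7]=[CH:6][CH:5]=[CH:3]1>>COC(=O)[C:1]1=[CH:7][CH:6]=[CH:5][CH2:3]1` to take place, and how high is its barrier? H1-C3 forms and H1-C1 breaks in the same step, and these are the only two bonds made or lost outright. H1 starts on C1, the ring carbon that bears the ester group, and ends on C3. The five ring atoms, read around the ring, are C1, C7, C6, C5 and C3, and C3 is bonded back to C1, so C3 is a direct neighbour of C1. The ring bond between these two carbons is single in both drawn structures and stands outside the changes. The hydrogen therefore travels from one ring carbon to the next, and the ring stays whole with its five atoms.

Moving H1 leaves the double bonds to be rearranged. In the reactant the double bonds are C7-C6 and C5-C3, joined by the single bond C6-C5, and C1 carries four single bonds. C1-C7 rises to a double bond. C6-C5 rises to a double bond. C7-C6 drops to a single bond. C5-C3 drops to a single bond. In the product C3 is a methylene carbon bearing the former H1 and its original hydrogen, and all its bonds are single. C1 has no hydrogen left and is a doubly bonded ring carbon bearing the ester group. The ester group stays on C1 from reactant to product, and both structures hold the same atoms, so the step is an isomerisation.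

No structure was relaxed in a solvent: each number there rests on single points at the gas-phase geometries and is set against the gas phase; energies are electronic, at B3LYP-D3(BJ)/def2-SVP, the barrier counted from the minimum at the reactant end of the path; 0.5 kcal/mol or less counts as about the same. The calculation finds a barrier of 21.2 kcal/mol in the gas phase for the passage of H1 from C1 to C3. In acetonitrile the conductor-like model lowers the barrier by 0.1 kcal/mol and SMD lowers it by 0.5 kcal/mol: both count as about the same as in the gas phase. In toluene the conductor-like model lowers the barrier by 0.1 kcal/mol and SMD lowers it by 0.4 kcal/mol: both count as about the same as in the gas phase. Acetonitrile and toluene leave the barrier about where the other does, 0.0 kcal/mol apart, both in the conductor-like model. By charge is meant the IAO charge. The named atoms are the five ring carbons C1, C7, C6, C5 and C3 and the migrating hydrogen H1, and the bonds that change at them are H1-C3, H1-C1, C1-C7, C6-C5, C7-C6 and C5-C3. At the transition state the named atoms bear 0.17 e more charge, signs aside, than at the reactant end of the path. In every 100 steps computed alike whose named atoms bear over 0.10 e more charge, signs aside, at the transition state, acetonitrile in the conductor-like model lowers the barrier in 71, raises it in 9 and leaves it about the same in 20: this step belongs to the 20 with about the same barrier; in SMD acetonitrile leaves this step's barrier about the same.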